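`FC(F)(F)[C:3]([CH:6]=[CH2:2])=[O:8].C1CO[CH:1]=[CH:7]C1`

Let us start with the bonds. C2-C1 forms and O8-C7 forms; those are the two new bonds. Inside the enone, C2-C6 drops to a single bond, C6-C3 rises to a double bond, and C3-O8 drops to a single bond. In the other molecule, C1-C7 drops to a single bond.

We write the enone as `FC(F)(F)[C:3]([CH:6]=[CH2:2])=[O:8]`, with the trifluoromethyl group on C3, and the cyclic enol ether as `C1CO[CH:1]=[CH:7]C1`, where C1 carries the ring oxygen. The product is `FC(F)(F)[C:3]1=[CH:6][CH2:2][C@H:1]2OCCC[C@H:7]2[O:8]1`: C1 and C7 are shared by the old ring and the new one. At the saddle point the reacting atoms form a ring of six atoms, and the shape is exo.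

The saddle point and the minima on both sides are optimised at B3LYP-D3(BJ)/def2-SVP. How high is the barrier there? What do the remaining levels give for it on these same structures?

A word on conventions for everything that we write on the board: barriers are counted from the separated molecules; unless something else is named they are given in electronic energy, in the gas phase, at B3LYP-D3(BJ)/def2-SVP.

For the geometry's own level the calculation gives a barrier of 16.4 kcal/mol in electronic energy above the separated molecules at B3LYP-D3(BJ)/def2-SVP in the gas phase. The step ends with a reaction energy in electronic energy between the separate, relaxed molecules of the two sides at B3LYP-D3(BJ)/def2-SVP in the gas phase that comes to -34.5 kcal/mol.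

We now take away the dispersion term in the level's name and keep the basis set. This single point yields a barrier of 23.9 kcal/mol in electronic energy above the separated molecules at B3LYP/def2-SVP//B3LYP-D3(BJ)/def2-SVP in the gas phase. As for the shift, going from B3LYP-D3(BJ)/def2-SVP to B3LYP/def2-SVP//B3LYP-D3(BJ)/def2-SVP, in electronic energy in the gas phase, raises the barrier, counted from the separated molecules, by 7.5 kcal/mol.

Next we put the term back and exchange the basis set. We obtain a barrier of 16.0 kcal/mol in electronic energy above the separated molecules at B3LYP-D3(BJ)/6-31G(d)//B3LYP-D3(BJ)/def2-SVP in the gas phase. Here going from B3LYP-D3(BJ)/def2-SVP to B3LYP-D3(BJ)/6-31G(d)//B3LYP-D3(BJ)/def2-SVP, in electronic energy in the gas phase, moves the barrier, counted from the separated molecules, by 0.5 kcal/mol, which counts as about the same.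

Now the two levels with the other functional, beginning with the one that keeps the basis set of the geometry. It comes out with a barrier of 21.0 kcal/mol in electronic energy above the separated molecules at ωB97X-D/def2-SVP//B3LYP-D3(BJ)/def2-SVP in the gas phase, and going from B3LYP-D3(BJ)/def2-SVP to ωB97X-D/def2-SVP//B3LYP-D3(BJ)/def2-SVP, in electronic energy in the gas phase, raises the barrier, counted from the separated molecules, by 4.5 kcal/mol.

One level remains on our board. On it we find a barrier of 22.6 kcal/mol in electronic energy above the separated molecules at ωB97X-D/6-311+G(d,p)//B3LYP-D3(BJ)/def2-SVP in the gas phase. Against the level of the geometry, going from B3LYP-D3(BJ)/def2-SVP to ωB97X-D/6-311+G(d,p)//B3LYP-D3(BJ)/def2-SVP, in electronic energy in the gas phase, raises the barrier, counted from the separated molecules, by 6.2 kcal/mol.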